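In `COC(=O)C1=CC(=O)[CH:1]=[CH:4]C1=O`, the reacting carbons C1 and C4 each carry one hydrogen, and each is bonded to a ring carbonyl carbon; the ester group stands on the ring carbon beyond the carbonyl next to C4, at one end of the other carbon-carbon double bond of the ring. This reactant is a benzoquinone with a methyl ester on its six-membered ring. The other reactant, `[CH2:2]=[N+:7]=[N-:6]`, is diazomethane: its methylene carbon C2 is bonded to the central nitrogen N7, which has a formal positive charge, and the terminal nitrogen N6 has a formal negative charge. The reaction as drawn is `[CH2:2]=[N+:7]=[N-:6].COC(=O)C1=CC(=O)[CH:1]=[CH:4]C1=O>>COC(=O)C1=CC(=O)[C@H:1]2[CH2:2][N:7]=[N:6][C@H:4]2C1=O`. The step drawn here, read from left to right, is a 1,3-dipolar cycloaddition of a diazo compound to an alkene.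

The product side holds one molecule, `COC(=O)C1=CC(=O)[C@H:1]2[CH2:2][N:7]=[N:6][C@H:4]2C1=O`, a bicyclic compound. Two new bonds join the reactants: C2-C1 forms between the methylene carbon and one ring carbon, and N6-C4 forms between the terminal nitrogen and the other. C1-C4 drops to a single bond and is the edge shared by the six-membered ring and a new five-membered ring of C1, C2, N7, N6 and C4. C2-N7 drops to a single bond, which leaves C2 as a ring methylene group between C1 and N7. No pair of atoms bonded on the left is unbonded on the right. In the product, a double bond joins N7 and N6, and neither nitrogen has a formal charge. C1 and C4, alkene carbons in the reactant, are stereocentres in the product, each drawn with a defined configuration.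

Each reaction energy is taken between the separate, relaxed molecules of the two sides; one set of geometries, optimised at B3LYP-D3(BJ)/def2-SVP, serves both levels; the comparison is of electronic energies in the gas phase. This step's reaction energy reads -26.6 kcal/mol at B3LYP-D3(BJ)/def2-SVP and -22.6 kcal/mol at B3LYP-D3(BJ)/def2-TZVP, a shift of +4.0 kcal/mol. Within the class, over 719 counted steps, the shift has its median at +4.7 kcal/mol; +3.8 kcal/mol to +6.3 kcal/mol holds eight of ten; among those counted, this step lies inside that span. For a further step in this class, its reaction energy at B3LYP-D3(BJ)/def2-SVP plus 4.7 kcal/mol stands for the one at B3LYP-D3(BJ)/def2-TZVP, with a margin of 1.6 kcal/mol, as far as that span reaches from the median; that margin is on the change of level alone. This step by the rule: -26.6 kcal/mol plus 4.7 kcal/mol comes to -21.9 kcal/mol, where B3LYP-D3(BJ)/def2-TZVP gives -22.6 kcal/mol; the difference, 0.7 kcal/mol, is inside the margin. For steps of this kind the more reliable ωB97M-V/def2-TZVP puts the reaction energy about 11 kcal/mol lower than B3LYP-D3(BJ)/def2-TZVP does, which would make it about -34 kcal/mol for this step.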